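`Cl/[CH:9]=[CH:4]\[CH:5]=[CH2:3].N#C[C:1]#[C:6]C#N`

A chlorine on C9, a cyano group on each of C1 and C6, single hydrogens on C4 and C5, and a bare methylene end at C3: that is what the drawing puts at the reacting atoms in `Cl/[CH:9]=[CH:4]\[CH:5]=[CH2:3].N#C[C:1]#[C:6]C#N>>N#C[C:1]1=[C:6](C#N)[C@@H:9](Cl)[CH:4]=[CH:5][CH2:3]1`.

As drawn, from left to right, this step is a Diels-Alder reaction with an alkyne as the dienophile.

The diene is `[CH2:3]=[CH:5]/[CH:4]=[CH:9]\Cl`, a chain of four carbons in the order C3, C5, C4, C9, with double bonds C3-C5 and C4-C9 and a single bond C4-C5 between them. Chlorine is its one substituent. It stands on the chain end C9, which also carries a hydrogen, and across the C4-C9 double bond the chlorine and C5 are drawn cis. So the two ends of the diene differ: a methylene at C3, a chlorine-bearing carbon at C9. The dienophile is `N#C[C:1]#[C:6]C#N`, with the triple bond C1-C6 and a cyano group on each of its carbons. Its two alkyne carbons are alike as drawn.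

Two bonds form: C3-C1 joins the methylene end to one alkyne carbon, and C9-C6 joins the chlorine-bearing end to the other. C4-C9 and C3-C5 each drop to a single bond, C5-C4 rises to a double bond, and the triple bond C1-C6 drops to a double bond. At the saddle point the reacting atoms C1, C3, C5, C4, C9 and C6 form a ring of six atoms. The carbon-chlorine bond and both cyano groups stay as drawn. New in the product is a six-membered carbocycle with ring double bonds C1-C6 and C4-C5, a ring methylene at C3, and a stereocentre at C9, drawn with one defined configuration.

Both barriers are electronic energies in the gas phase, counted from the separated molecules, on geometries from B3LYP-D3(BJ)/def2-SVP. This step's barrier reads 22.1 kcal/mol at M06-2X/def2-TZVP and 22.2 kcal/mol at ωB97M-V/def2-TZVP, a move by +0.1 kcal/mol. That move has a median of +0.1 kcal/mol in its class (78 steps computed alike) and runs from -0.5 kcal/mol to +0.7 kcal/mol in eight of ten: this step lies inside that span. A small median move, +0.1 kcal/mol: on a next step of this class computed alike allow for 0.6 kcal/mol around the barrier at M06-2X/def2-TZVP with the median added: so near the sum came to the barrier at ωB97M-V/def2-TZVP in eight of ten or more of these steps. On this step itself 22.1 kcal/mol with the median added gives 22.2 kcal/mol, 0.0 kcal/mol from the 22.2 kcal/mol at ωB97M-V/def2-TZVP: within that allowance.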